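`O=[N+]([O-])[C@H:9]1[CH2:2][C:1](c2ccccc2)=[N:6]1>>O=[N+]([O-])/[CH:9]=[N:6]\[C:1](c1ccccc1)=[CH2:2]`

`c1ccc([C:1]2=[N:6][C@H:9](C3CC3)[CH2:2]2)cc1>>c1ccc([C:1](/[N:6]=[CH:9]\C2CC2)=[CH2:2])cc1`

Each of the two reactions drawn here, read from left to right, is a four-electron ring opening of a 1-azetine.

The nitro member and the cyclopropyl member share one core: a four-membered ring of three carbons and one nitrogen, with a phenyl group on the ring carbon that holds the double bond to nitrogen. By the labels of the drawings, the ring runs C1, N6, C9, C2. C1 carries the phenyl group and is doubly bonded to N6, C2 is a methylene carbon, and C9 carries one hydrogen and one further group. In both members the C2-C9 bond breaks and the ring opens. No new bond joins atoms that were separate. C2-C1 rises to a double bond, N6-C9 rises to a double bond, and C1-N6 drops to a single bond. The one group that is changed stands directly on C9, an atom of the breaking bond: a nitro group, bound through its nitrogen, in the nitro member, and a cyclopropyl group, bound through one of its ring carbons, in the cyclopropyl member. Each product is an open chain: a terminal methylene carbon, C2, doubly bonded to C1, which keeps the phenyl group; then N6; then C9, which keeps its hydrogen and its group. The N6-C9 double bond is drawn with that group and C1 on the same side.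

Electronic energy and the level B3LYP-D3(BJ)/def2-SVP apply to every barrier here; both members' barriers are counted from the reactant at its lowest located minimum; no lower barrier is named where the two lie within 1.0 kcal/mol; each structure is the one optimised in the gas phase, with the solvent model added by a single-point calculation. The nitro member comes to a barrier of 35.1 kcal/mol in the gas phase, the cyclopropyl member to one of 36.6 kcal/mol; between the two lies a gap of 1.5 kcal/mol, the nitro member being the lower. In a conductor-like polarizable continuum model of acetonitrile one finds a barrier of 35.9 kcal/mol for the nitro member and of 36.9 kcal/mol for the cyclopropyl member: 1.0 kcal/mol apart, and so too close to call. From the gas phase to the conductor-like model of acetonitrile the nitro member's barrier moves by +0.8 kcal/mol and the cyclopropyl member's by +0.3 kcal/mol; the cyclopropyl member's barrier less the nitro member's makes a gap of +1.5 kcal/mol before the change and of +1.0 kcal/mol after, a move of 0.5 kcal/mol. Across 399 counted pairs of 336 reactions in this class, the sizes of the moves have these medians: 0.4 kcal/mol for a barrier, 0.4 kcal/mol for a gap; for eight of ten gaps the move is 0.9 kcal/mol or less; 266 of the pairs have a gap that is called in the gas phase: in the conductor-like model of acetonitrile the order is kept in 248 of these, turned round in none and too close to call in 18; the count takes in this pair too. When a further pair of the class is taken up, the gap in the gas phase carries over to the conductor-like model of acetonitrile as it is, within 0.9 kcal/mol in eight cases of ten; a barrier by itself moves by 0.4 kcal/mol in the median, no further than a gap (0.4 kcal/mol); these numbers are on the change of medium alone, not on how true the continuum model is. For this pair the gap's move is 0.5 kcal/mol: within the 0.9 kcal/mol that covers eight cases of ten; the order of the two is called in the gas phase and too close to call in the conductor-like model of acetonitrile.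

How often such an estimate holds was counted on some computed cases of the class; for further cases it may hold less often.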